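`O=[C:9]1[CH2:6][CH:4]=[C:1](C(F)(F)F)[CH2:3][O:8]1`

Bonds to track: C6-C9 breaks and C3-O8 breaks. In the same step, C6-C4 rises to a double bond, C1-C3 rises to a double bond, O8-C9 rises to a double bond, and C4-C1 drops to a single bond. The reactant `O=[C:9]1[CH2:6][CH:4]=[C:1](C(F)(F)F)[CH2:3][O:8]1` is a ring of six atoms. The trifluoromethyl group sits on C1 and goes along unchanged. Out come carbon dioxide, `O=C=O`, and the diene `C=CC(=C)C(F)(F)F`.

How high is the saddle point between these two ends? And what do I even mean by "the barrier" here: which kind of energy, and counted from where? Which way does each correction go, and how far?

Note to self, the convention: what follows is electronic energy at ωB97M-V/def2-TZVP on geometries from B3LYP-D3(BJ)/def2-SVP in the gas phase wherever nothing else is named, with each barrier counted from the reactant at its lowest located minimum. For this one saddle point, the starting entry is a barrier of 46.9 kcal/mol in electronic energy above the reactant at its lowest located minimum at ωB97M-V/def2-TZVP//B3LYP-D3(BJ)/def2-SVP in the gas phase.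

Now I walk through the kinds of energy, one at a time. Zero-point energy is the vibrational energy that a molecule keeps even in its lowest vibrational state. With that term included, the calculation has a barrier of 44.3 kcal/mol in electronic energy with zero-point energy above the reactant at its lowest located minimum at ωB97M-V/def2-TZVP//B3LYP-D3(BJ)/def2-SVP in the gas phase. Written as a shift, going from electronic energy to electronic energy with zero-point energy at B3LYP-D3(BJ)/def2-SVP in the gas phase lowers the barrier, counted from the reactant at its lowest located minimum, by 2.6 kcal/mol.

What happens once thermal terms come in? Enthalpy is the next stop, and the saddle point stands at a barrier of 44.4 kcal/mol in enthalpy above the reactant at its lowest located minimum at ωB97M-V/def2-TZVP//B3LYP-D3(BJ)/def2-SVP in the gas phase. Then comes a barrier of 43.9 kcal/mol in free energy (harmonic, 1 atm) above the reactant at its lowest located minimum at ωB97M-V/def2-TZVP//B3LYP-D3(BJ)/def2-SVP in the gas phase. As a shift, going from electronic energy to free energy (harmonic, 1 atm) at B3LYP-D3(BJ)/def2-SVP in the gas phase lowers the barrier, counted from the reactant at its lowest located minimum, by 3.0 kcal/mol.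

The treatment of the low modes is the next switch to flip, and the computed value becomes a barrier of 44.1 kcal/mol in free energy (low modes after Grimme, 1 atm) above the reactant at its lowest located minimum at ωB97M-V/def2-TZVP//B3LYP-D3(BJ)/def2-SVP in the gas phase. The standard state is the last switch. On the harmonic side I write down a barrier of 43.9 kcal/mol in free energy (harmonic, 1 M) above the reactant at its lowest located minimum at ωB97M-V/def2-TZVP//B3LYP-D3(BJ)/def2-SVP in the gas phase. With the low modes after Grimme, the entry is a barrier of 44.1 kcal/mol in free energy (low modes after Grimme, 1 M) above the reactant at its lowest located minimum at ωB97M-V/def2-TZVP//B3LYP-D3(BJ)/def2-SVP in the gas phase.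

Last question: where does the count start? Only one molecule goes in here. The path still has its own reactant end, though, and it is worth keeping as a separate entry in these notes. For that zero, the calculation has a barrier of 46.9 kcal/mol in electronic energy above the minimum at the reactant end of the path at ωB97M-V/def2-TZVP//B3LYP-D3(BJ)/def2-SVP in the gas phase.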